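Let us put the step on the board: `O=c1o[cH:9][cH:5][cH:6][cH:4]1.c1ccc([CH:7]=[CH2:2])nc1>>O=C1O[C@H:9]2[CH:5]=[CH:6][C@@H:4]1[CH2:2][C@H:7]2c1ccccn1`. What sits on the reacting atoms? C4 carries a hydrogen and stands next to the lactone carbonyl carbon. C9 carries a hydrogen and is bonded to the ring oxygen. On the other partner, C7 bears the pyridine ring, attached at the ring carbon next to the nitrogen, and C2 is the methylene end. The step drawn here, read from left to right, is a Diels-Alder reaction of a 2-pyrone with an alkene. Two bonds form, C4-C2 and C9-C7. C6-C5 rises to a double bond, C4-C6 drops to a single bond, C5-C9 drops to a single bond, and C2-C7 drops to a single bond. The lactone group then bridges C4 and C9.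

What should the climb cost, judging from the structures alone? The forecaster reasoned that the pyrone ring would carry partial delocalisation through the ring oxygen and the carbonyl. Giving that up should cost energy, and the barrier should stand above that of an open-chain diene. The forecaster judged the vinyl group to be only weakly activated. The pyridyl group was thought to withdraw electrons modestly, and the forecaster concluded that the alkene would lack a strong acceptor.

And the far end of the step? The forecaster reasoned that two sigma bonds would be gained for two pi bonds, and that this should be favourable. Lost delocalisation in the ring should erode that gain. Lost conjugation between the vinyl group and the pyridine should erode it too, and the bridged bicyclic lactone should erode it as well. The forecaster expected a moderately downhill step.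

Now we want energies, and barriers are counted from the separated molecules; unless something else is named they are given in electronic energy, in the gas phase, at ωB97M-V/def2-TZVP//B3LYP-D3(BJ)/def2-SVP. The calculation finds an 18.7 kcal/mol barrier in electronic energy above the separated molecules at ωB97M-V/def2-TZVP//B3LYP-D3(BJ)/def2-SVP in the gas phase for the saddle point. The blind forecast of 27.0 kcal/mol for the barrier in electronic energy above the separated molecules at ωB97M-V/def2-TZVP//B3LYP-D3(BJ)/def2-SVP in the gas phase came out 8.3 kcal/mol too high.

We keep the structures and change only the method. On the geometries optimised at B3LYP-D3(BJ)/def2-SVP, the saddle point's and those of the minima on both sides, the barrier in electronic energy above the separated molecules in the gas phase comes to 14.7 kcal/mol at B3LYP-D3(BJ)/def2-SVP, 14.2 kcal/mol at B3LYP-D3(BJ)/6-31G(d), 19.4 kcal/mol at ωB97X-D/6-311+G(d,p), 21.3 kcal/mol at ωB97X-D/def2-TZVP and 18.7 kcal/mol at ωB97M-V/def2-TZVP. We take the shifts one at a time. Going from B3LYP-D3(BJ)/def2-SVP to B3LYP-D3(BJ)/6-31G(d)//B3LYP-D3(BJ)/def2-SVP, in electronic energy in the gas phase, moves the barrier, counted from the separated molecules, by 0.5 kcal/mol, which counts as about the same. Next, going from B3LYP-D3(BJ)/def2-SVP to ωB97X-D/6-311+G(d,p)//B3LYP-D3(BJ)/def2-SVP, in electronic energy in the gas phase, raises the barrier, counted from the separated molecules, by 4.7 kcal/mol. Then going from B3LYP-D3(BJ)/def2-SVP to ωB97X-D/def2-TZVP//B3LYP-D3(BJ)/def2-SVP, in electronic energy in the gas phase, raises the barrier, counted from the separated molecules, by 6.6 kcal/mol.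

The medium comes last on our board. For acetonitrile, going from the gas phase to a conductor-like polarizable continuum model of acetonitrile at B3LYP-D3(BJ)/def2-SVP, in electronic energy, raises the barrier, counted from the separated molecules, by 1.3 kcal/mol, and going from the gas phase to the SMD (solvation model based on density) continuum model of acetonitrile at B3LYP-D3(BJ)/def2-SVP, in electronic energy, moves the barrier, counted from the separated molecules, by 1.0 kcal/mol, which counts as about the same. For toluene, going from the gas phase to a conductor-like polarizable continuum model of toluene at B3LYP-D3(BJ)/def2-SVP, in electronic energy, moves the barrier, counted from the separated molecules, by 0.6 kcal/mol, which counts as about the same, and going from the gas phase to the SMD (solvation model based on density) continuum model of toluene at B3LYP-D3(BJ)/def2-SVP, in electronic energy, moves the barrier, counted from the separated molecules, by 0.9 kcal/mol, which counts as about the same.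

Where does the step lead? We write down a reaction energy in electronic energy between the minima at the two ends of the path at ωB97M-V/def2-TZVP//B3LYP-D3(BJ)/def2-SVP in the gas phase that comes to -23.6 kcal/mol. We add a reaction energy in electronic energy between the minima at the two ends of the path at B3LYP-D3(BJ)/def2-SVP in the gas phase that comes to -16.2 kcal/mol. The board also takes a reaction energy in electronic energy between the separate, relaxed molecules of the two sides at ωB97M-V/def2-TZVP//B3LYP-D3(BJ)/def2-SVP in the gas phase that comes to -29.4 kcal/mol. On that quantity, the blind forecast of -15.0 kcal/mol for the reaction energy in electronic energy between the separate, relaxed molecules of the two sides at ωB97M-V/def2-TZVP//B3LYP-D3(BJ)/def2-SVP in the gas phase came out 14.4 kcal/mol too high.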